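`C[CH:8]=[N+:1]=[N-:3].C/[N:2]=[CH:9]/CC(F)(F)F`

The ring of atoms in which the bonds change has five members, C8, N1, N3, N2 and C9, and the reaction as drawn contains it: `C[CH:8]=[N+:1]=[N-:3].C/[N:2]=[CH:9]/CC(F)(F)F>>C[C@H:8]1[N:1]=[N:3][N:2](C)[C@H:9]1CC(F)(F)F`. As drawn, from left to right, this step is a 1,3-dipolar cycloaddition of a diazo compound to an imine. On the left stand two molecules. The diazo compound `C[CH:8]=[N+:1]=[N-:3]` has a chain of three atoms, with C8 doubly bonded to N1 and N1 doubly bonded to N3; N1 bears the formal positive charge and N3 the formal negative one. A methyl group and one hydrogen sit on C8. The imine `C/[N:2]=[CH:9]/CC(F)(F)F` has a double bond between N2 and C9. A methyl group sits on N2, and C9 carries one hydrogen and a methylene group that bears the trifluoromethyl group. On the right stands one molecule, the triazoline `C[C@H:8]1[N:1]=[N:3][N:2](C)[C@H:9]1CC(F)(F)F`. Two bonds are new in it: C8-C9 forms between the carbon of the diazo compound and the imine carbon, and N3-N2 forms between the terminal nitrogen of the diazo chain and the imine nitrogen. C8-N1 drops to a single bond, and C9-N2 drops to a single bond. The formal charges on N1 and N3 are gone from the product. C8 and C9 are stereocentres of the ring, and the drawing specifies the configuration of both. A single level serves throughout, B3LYP-D3(BJ)/def2-SVP in the gas phase, for geometries and harmonic frequencies too; both reaction energies are differences between the separate, relaxed molecules of the two sides, product side less reactant side; throughout this class two molecules become one. The correction of this step is +5.5 kcal/mol: its reaction energy is -28.3 kcal/mol in electronic energy and -22.8 kcal/mol with zero-point energy. The correction is a change in zero-point energy, the energy that every vibration keeps even at absolute zero: two molecules end as one, so free motion has turned into further vibrations, and the product side holds more zero-point energy. Whatever the class, over 22,029 computed steps in which two molecules become one, the largest with 28 non-hydrogen atoms, the middle one of the corrections is +4.5 kcal/mol; four in five stay between +3.4 kcal/mol and +5.6 kcal/mol; for a similar step of a class not counted here: add 4.5 kcal/mol to its electronic reaction energy; margin 1.1 kcal/mol. That count is mostly of cycloadditions, though, and a whole class of any kind can lie outside its margin. In this one class 68 steps are counted: median correction +4.9 kcal/mol, four fifths of them between +4.3 kcal/mol and +5.5 kcal/mol; this step lies at the upper end of that range. To estimate the reaction energy with zero-point energy of a further step of this class, add 4.9 kcal/mol to its electronic reaction energy and allow 0.6 kcal/mol, as far as that range reaches from the median; neither margin says how accurate a reaction energy is at this level: each measures the spread of the correction. For this step the count of molecules alone leads to -23.8 kcal/mol, the calculation to -22.8 kcal/mol: a gap of 1.0 kcal/mol, inside the count's margin of 1.1 kcal/mol. The class's rule on this step: -28.3 kcal/mol plus 4.9 kcal/mol gives -23.4 kcal/mol, 0.6 kcal/mol from the computed -22.8 kcal/mol, inside the class's margin of 0.6 kcal/mol; the nearer estimate is the class's.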